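Question: what happens along the path of `C[CH:4]=[N+:7]=[N-:3].CN(C)C(=O)[CH:2]=[C:5](C)C>>CN(C)C(=O)[C@H:2]1[C@@H:4](C)[N:7]=[N:3][C:5]1(C)C`, and how high is its barrier?

Answer: On the left, C4 carries one methyl group and one hydrogen and is doubly bonded to N7, which bears the formal positive charge. N7 is in turn doubly bonded to the terminal N3, which bears the formal negative charge. In the other molecule, C2 carries the dimethylamide group and one hydrogen, while C5, at the other end of the double bond, carries two methyl groups and no hydrogen. On the right, C4 is bonded to C2 and N3 is bonded to C5. Two bonds form, C4-C2 and N3-C5. C4-N7 drops to a single bond, and C2-C5 drops to a single bond. The molecule drawn on the right holds a ring of five atoms and no formal charges. In that ring, the dimethylamide group on C2 stands between C4 with its methyl group and C5 with its two methyl groups.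

The step drawn here, read from left to right, is a 1,3-dipolar cycloaddition of a diazo compound to an alkene.

By bond order is meant the Wiberg bond order in the IAO basis, by charge the IAO charge. The level is B3LYP-D3(BJ)/def2-SVP in the gas phase, the energies are given in electronic energy and a barrier is counted from the complex of the two partners, unless something else is named.

For the pairs C4 with C2 and N3 with C5, once 4% of the stretch of the path in which the bonds change lies behind, the electronic energy at B3LYP-D3(BJ)/def2-SVP in the gas phase has come to 7.7 kcal/mol above the complex of the two partners; C4-C2 measures 2.72 Å (bond order 0.05), N3-C5 measures 2.52 Å (0.07).

Where does the transition state lie? The transition state is reached at 41% of the stretch of the path in which the bonds change.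

How high is the barrier? The calculation gives a 16.8 kcal/mol barrier in electronic energy above the complex of the two partners at B3LYP-D3(BJ)/def2-SVP in the gas phase. Beside it stands an 18.7 kcal/mol barrier in electronic energy above the complex of the two partners at ωB97M-V/def2-TZVP//B3LYP-D3(BJ)/def2-SVP in the gas phase.

Is this transition state early or late? Early or late is judged here by the bond orders: on average the two forming bonds have come 34% of their way at the transition state (early under 40%, late over 60%), which makes it early; the place on the way, in per cent of the stretch, is a second measure.

The path has a single stage. At the transition state the reacting atoms form a ring of five atoms, and the shape is s-cis: the oxygen of the carbonyl group on C2 stands on the same side of its bond to C2 as the double bond C2-C5.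

The same pairs, C4 with C2 and N3 with C5, come up again: once 77% of the stretch of the path in which the bonds change lies behind, the electronic energy at B3LYP-D3(BJ)/def2-SVP in the gas phase has come to 1.0 kcal/mol above the complex of the two partners; C4-C2 measures 1.91 Å (bond order 0.76), N3-C5 measures 1.79 Å (0.74).

The point at 77% of that stretch is not the path's end: its energy stands 25.1 kcal/mol above the minimum at the product end of the path. The step as drawn has a reaction energy that comes to -24.1 kcal/mol in electronic energy between the minima at the two ends of the path at B3LYP-D3(BJ)/def2-SVP in the gas phase. With the geometries unchanged, a better level, ωB97M-V/def2-TZVP, gives this step a reaction energy of -33.2 kcal/mol.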